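Let us begin at the reactant end of the path, with every bond still as drawn. You have `[N+:7](=[CH2:5])=[CH:6][N:8]([CH2-:9])[CH3:4]` in front of you. Read it atom by atom. N7 carries a formal positive charge and is drawn with two double bonds, one to the methylene carbon C5 and one to C6. C6 is joined by a single bond to N8, and N8 holds two further carbons: the methyl carbon C4 and the methylene carbon C9, which carries the formal negative charge. Now look at the product, `[N:7](/[CH2:5][CH3:4])=[CH:6]/[N:8]=[CH2:9]`. Where has the methyl group gone? It sits on C5, so that C5 and C4 make up an ethyl group on N7, and N8 is left with a double bond to C9.

So the list of changes is short. C5-C4 forms. C4-N8 breaks. C5-N7 drops to a single bond, and C9-N8 rises to a double bond. The methyl group travels from one end of the chain of C5, N7, C6 and N8 to the other end.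

What is open? How high is the climb? Where on the path does its top lie? Do the breaking bond and the forming bond change together or one after the other? The drawn structures are silent on all three, and we follow the path to find out.

Two conventions are needed for that. On the bonds: by bond order is meant the Wiberg bond order in the IAO basis, by charge the IAO charge. On the energies: unless something else is named, an energy here is an electronic energy at B3LYP-D3(BJ)/def2-SVP in the gas phase, and a barrier is counted from the minimum at the reactant end of the path.

Take the top of the climb to start with. Where does it lie? In the calculation, the transition state lies at 44% of the stretch of the path in which the bonds change. How high is it? The saddle point stands for a barrier of 40.6 kcal/mol in electronic energy above the minimum at the reactant end of the path at B3LYP-D3(BJ)/def2-SVP in the gas phase. On the same geometries the second level yields a barrier of 40.0 kcal/mol in electronic energy above the minimum at the reactant end of the path at ωB97M-V/def2-TZVP//B3LYP-D3(BJ)/def2-SVP in the gas phase.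

Now stop a little beyond that point and look at the methyl carbon C4, with N8 on one side of it and C5 on the other. What do its two contacts look like there? Here is the answer: 51% into the stretch of the path in which the bonds change, the electronic energy at B3LYP-D3(BJ)/def2-SVP in the gas phase stands at 39.8 kcal/mol above the minimum at the reactant end of the path; C5-C4 is 2.38 Å long (bond order 0.43), C4-N8 is 2.16 Å long (0.33).

Keep your eye on those same two distances and move on toward the product end. What you want to see next is how C4 stands to N8 and to C5 when the stretch of bond changes is about to close, and where the energy stands against the starting minimum. The computed path shows it: 98% into that stretch the energy stands at -1.4 kcal/mol; C5-C4 is 1.82 Å long (bond order 0.93), C4-N8 is 2.42 Å long (0.03).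

That leaves the question of sequence. Do the two bonds at C4 change together or one after the other? As for that, along the path C5-C4 lags behind C4-N8.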